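What is the barrier of the step `CC/[CH:6]=[CH:8]/[C:9](C)=[CH2:2].NC(=O)[CH:3]=[CH2:4]>>CC[C@@H:6]1[CH:8]=[C:9](C)[CH2:2][C@H:3](C(N)=O)[CH2:4]1`, and how does the quoted number depend on the level and medium of the calculation?

As drawn, C6 carries an ethyl group and C9 carries a methyl group, while C2 is a methylene end with no substituent. In the second molecule, C3 carries the carbamoyl group and C4 is a methylene end. The new bonds C2-C3 and C6-C4 form, C3-C4, C2-C9 and C8-C6 each drop to a single bond, and C9-C8 rises to a double bond. The product is a six-membered ring. The saddle point in question is the endo one, with the amide carbonyl group s-cis to the reacting C3-C4 double bond.

As drawn, from left to right, this step is a Diels-Alder reaction.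

From these structures one would expect a barrier shaped by opposing effects. The forecaster reasoned that the methyl group would raise the electron density of the diene and that the amide group would also help. It thought an amide would activate less strongly than an ester or a nitrile. The forecaster expected a cost from the conformation the diene would have to adopt, and the ethyl group on C6 was thought to add to it. The bond forming at the substituted carbon C6 should add a further cost. For the reaction energy the forecaster reasoned that two pi bonds would give way to two sigma bonds and that this would release much energy. The substituents on the new ring should reduce that release slightly. The forecaster assumed that an electronic energy would show a generous release.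

Unless something else is named, an energy here is an electronic energy at ωB97M-V/def2-TZVP on geometries from B3LYP-D3(BJ)/def2-SVP in the gas phase and a barrier is counted from the separated molecules. The climb to the saddle point comes out as a 17.7 kcal/mol barrier in electronic energy above the separated molecules at ωB97M-V/def2-TZVP//B3LYP-D3(BJ)/def2-SVP in the gas phase. As to its height, the blind forecast of 22.0 kcal/mol for the barrier in electronic energy above the separated molecules at ωB97M-V/def2-TZVP//B3LYP-D3(BJ)/def2-SVP in the gas phase turned out 4.3 kcal/mol too high.

This value belongs to one choice of level, and the geometries can stay fixed while that choice varies. One set of structures, the saddle point and the minima on both sides as optimised at B3LYP-D3(BJ)/def2-SVP, gives a barrier in electronic energy above the separated molecules in the gas phase of 10.6 kcal/mol at B3LYP-D3(BJ)/def2-SVP, 10.5 kcal/mol at B3LYP-D3(BJ)/6-31G(d), 15.2 kcal/mol at M06-2X/6-311+G(d,p), 14.8 kcal/mol at ωB97X-D/def2-SVP and 17.7 kcal/mol at ωB97M-V/def2-TZVP. Each value can then be set against the level of the geometries themselves. With B3LYP-D3(BJ)/def2-SVP as the reference, B3LYP-D3(BJ)/6-31G(d)//B3LYP-D3(BJ)/def2-SVP moves the barrier, counted from the separated molecules, by no more than 0.1 kcal/mol, in electronic energy in the gas phase: the two values count as about the same. The remaining two comparisons use the same reference. With B3LYP-D3(BJ)/def2-SVP as the reference, M06-2X/6-311+G(d,p)//B3LYP-D3(BJ)/def2-SVP gives a barrier, counted from the separated molecules, that is 4.6 kcal/mol higher, in electronic energy in the gas phase. With B3LYP-D3(BJ)/def2-SVP as the reference, ωB97X-D/def2-SVP//B3LYP-D3(BJ)/def2-SVP gives a barrier, counted from the separated molecules, that is 4.2 kcal/mol higher, in electronic energy in the gas phase.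

The medium is the last thing varied. At B3LYP-D3(BJ)/def2-SVP, in electronic energy, a conductor-like polarizable continuum model of acetonitrile in place of the gas phase raises the barrier, counted from the separated molecules, by 1.6 kcal/mol. At B3LYP-D3(BJ)/def2-SVP, in electronic energy, the SMD (solvation model based on density) continuum model of acetonitrile in place of the gas phase raises the barrier, counted from the separated molecules, by 1.7 kcal/mol. A second solvent, again under two continuum models, completes the comparison. At B3LYP-D3(BJ)/def2-SVP, in electronic energy, a conductor-like polarizable continuum model of toluene in place of the gas phase moves the barrier, counted from the separated molecules, by 0.9 kcal/mol: the two values count as about the same. At B3LYP-D3(BJ)/def2-SVP, in electronic energy, the SMD (solvation model based on density) continuum model of toluene in place of the gas phase raises the barrier, counted from the separated molecules, by 1.4 kcal/mol.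

What remains is where the step leads. The path ends with a reaction energy of -37.6 kcal/mol in electronic energy between the minima at the two ends of the path at ωB97M-V/def2-TZVP//B3LYP-D3(BJ)/def2-SVP in the gas phase. The geometry's own level gives a reaction energy of -35.4 kcal/mol in electronic energy between the minima at the two ends of the path at B3LYP-D3(BJ)/def2-SVP in the gas phase. The calculation also finds a reaction energy of -46.1 kcal/mol in electronic energy between the separate, relaxed molecules of the two sides at ωB97M-V/def2-TZVP//B3LYP-D3(BJ)/def2-SVP in the gas phase. The blind forecast of -36.0 kcal/mol for the reaction energy in electronic energy between the separate, relaxed molecules of the two sides at ωB97M-V/def2-TZVP//B3LYP-D3(BJ)/def2-SVP in the gas phase turned out 10.1 kcal/mol too high.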